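Which groups sit on or next to the reacting atoms of `COC(=O)[C:7]1=[C:9](c2ccccc2)[CH2:3][N:6]=[N:2][CH2:1]1`? C7 carries a methyl ester group, attached through its carbonyl carbon. C9 carries a phenyl group. C1 and C3 are methylene carbons, each with two hydrogens. N2 and N6 carry no group at all: each has its partner nitrogen and one carbon as its only neighbours.

How are these atoms linked? Walking round the molecule leads from C7 to C9, on to C3, to N6, to N2, to C1 and back to C7, which closes a six-membered ring of four carbons and two nitrogens. The ring has two double bonds as drawn, C7-C9 and N2-N6, set across from each other. N2 is bonded to C1, and N6 is bonded to C3. Each methylene carbon thus stands between a nitrogen and a substituted carbon: C1 lies next to the ester-bearing C7, and C3 lies next to the phenyl-bearing C9.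

What does the step make of this ring? The reaction as drawn is `COC(=O)[C:7]1=[C:9](c2ccccc2)[CH2:3][N:6]=[N:2][CH2:1]1>>COC(=O)[C:7]([C:9](c1ccccc1)=[CH2:3])=[CH2:1].[N:6]#[N:2]`.

As drawn, from left to right, this step is a retro-Diels-Alder loss of dinitrogen from a 3,6-dihydropyridazine to a diene.

Which bonds change? Two bonds break, C3-N6 and C1-N2, and they are the two links between the nitrogens and the carbons. No bond forms between atoms that were unbonded. The remaining changes lie in bonds that are already there. C3-C9 rises to a double bond. C7-C1 rises to a double bond. C9-C7 drops to a single bond. N2-N6 rises to a triple bond.

What comes away, and what stays? The two nitrogens leave as dinitrogen, `N#N`. The four carbons stay joined as an open chain, the diene `[CH2:1]=[C:7]([C:9](=[CH2:3])c1ccccc1)C(=O)OC`, running C1, C7, C9, C3. C1 and C3 are now its two methylene ends. The ester group stays on C7 and the phenyl group stays on C9, so both groups stand on the two inner carbons of the diene, and neither group changes as drawn.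

How far a bond has come means the share that it has made of its change in Wiberg bond order between the path's two ends; energies are electronic, at B3LYP-D3(BJ)/def2-SVP, in the gas phase, counted from the minimum at the reactant end of the path. The barrier comes to 10.3 kcal/mol, the reaction energy to -31.6 kcal/mol. The saddle point has C3-N6 at 1.95 Å (bond order 0.51) and C1-N2 at 1.73 Å (bond order 0.65).

40%: so far, on the mean, the two breaking bonds have come at the saddle point; over 274 steps of the class, computed alike, the median is 38%, and the middle eight tenths run from 35% to 41%: this step lies at the upper edge of that span, within a point of its end. Up to a reaction energy of -31.5 kcal/mol, their median, these steps make up the more downhill half, with saddle points at a median of 38%; the other half at 39%: within a point of each other: in this class the two halves do not part; this step is of the more downhill half. Beside two other classes computed alike, from the most downhill on, each with its median reaction energy and the median of how far the bonds have come at its saddle points: this step's own class, 274 steps: -31.5 kcal/mol, 38%; 53 steps of the kind a [2+2] cycloaddition of a ketene with an alkene to a cyclobutanone: -28.4 kcal/mol, 41%; 284 steps of the kind a four-electron ring opening of a 1-azetine: -6.2 kcal/mol, 46%. Eight of ten or more of the steps of this step's class keep within 3 points of its median; allow for as much on a next step of the class. On the same geometries the more reliable ωB97M-V/def2-TZVP gives this step a reaction energy of -37.2 kcal/mol. At ωB97M-V/def2-TZVP the median reaction energy for this step's class would be about -36 kcal/mol in place of -31.5 kcal/mol.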